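The question is how high the barrier of this step lies, how long the two forming bonds are at its transition state, and what that transition state looks like. The forecaster could see the structures, the bonds that change, the level, the medium and what was asked; it could see no number from the calculation. The step as drawn is `C1CC1/[CH:6]=[S+:8]/[O-:3].CC(C)(C)[C:4]#[CH:5]>>CC(C)(C)[C:4]1=[CH:5][C@H:6](C2CC2)[S:8][O:3]1`. The step drawn here, read from left to right, is a 1,3-dipolar cycloaddition of a sulfine (a thiocarbonyl oxide) to an alkyne. Partner A is `[O-:3]/[S+:8]=[CH:6]/C1CC1`, which bears O3, C6 and S8, and partner B is `[CH:5]#[C:4]C(C)(C)C`, which bears C4 and C5.

The drawing can be read as follows. Partner A carries the cyclopropyl group on C6, and its chain runs from C6 through a positively charged S8 to a negatively charged O3. Partner B is a terminal alkyne with a triple bond between C4 and C5; the tert-butyl group stands on C4 and a hydrogen on C5. The product is a five-membered ring of C4, C5, C6, S8 and O3. In that ring C4 and C5 are joined by a double bond, the C6-S8 double bond has become a single bond, and S8 links C6 to O3. C6-C5 and O3-C4 are the two bonds that form.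

The forecaster pictured C6, S8 and O3 as the three-atom dipole and C4 and C5 as the two-atom component. It reasoned that C6 would be the more reactive end of the dipole and that it would be matched to the unsubstituted, more exposed C5. The forecaster reasoned that O3 would be the weaker bonding partner and would have to reach C4 beside the tert-butyl group. It expected C6-C5 to be considerably more developed than O3-C4 at the transition state. The forecaster argued that O3-C4 would stay long because the tert-butyl group would hinder approach and because the oxygen would be the less eager end of the dipole. It judged that sulfines would be only moderately good dipoles and that alkynes would be only moderate dipolarophiles. The forecaster argued that losing the alkyne triple bond and bringing in the tert-butyl group would cost energy, and it guessed a barrier from those costs. The forecaster judged that its two guessed lengths would describe a geometry neither very reactant-like nor very product-like, and it concluded that the transition state should be central.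

Now the calculation, starting with the geometry. The optimised transition state has a C6-C5 distance of 2.13 Å at the transition state. The forecast of 2.20 Å for C6-C5 is 0.07 Å longer than the calculated value and counts as a hit. At the oxygen end of the dipole the same structure has an O3-C4 distance of 2.33 Å. The forecast of 2.50 Å for O3-C4 is 0.17 Å longer than the calculated value. The closed ring carries a C6-C5 distance of 1.51 Å at the product end of the path and an O3-C4 distance of 1.36 Å.

The height of the climb comes next. The level is ωB97M-V/def2-TZVP//B3LYP-D3(BJ)/def2-SVP in the gas phase and the energies are given in electronic energy, unless something else is named; a barrier is counted from the separated molecules. The calculation gives a barrier in electronic energy above the separated molecules at ωB97M-V/def2-TZVP//B3LYP-D3(BJ)/def2-SVP in the gas phase that comes to 18.8 kcal/mol. The blind forecast of 22.0 kcal/mol for the barrier in electronic energy above the separated molecules at ωB97M-V/def2-TZVP//B3LYP-D3(BJ)/def2-SVP in the gas phase lies 3.2 kcal/mol over the calculated value. Over the whole step the computed balance is a reaction energy in electronic energy between the separate, relaxed molecules of the two sides at ωB97M-V/def2-TZVP//B3LYP-D3(BJ)/def2-SVP in the gas phase that comes to -54.0 kcal/mol.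

What remains is the look of the transition state, beginning with the electrons. By bond order is meant the Wiberg bond order in the IAO basis, by charge the IAO charge, at B3LYP-D3(BJ)/def2-SVP. Among the frontier orbitals, partner B has the HOMO of partner B at -7.3 eV at B3LYP-D3(BJ)/def2-SVP, and partner A has the LUMO of partner A at -1.9 eV at B3LYP-D3(BJ)/def2-SVP. The gap from the HOMO of partner B to the LUMO of partner A at B3LYP-D3(BJ)/def2-SVP, 5.4 eV, is smaller than the gap from the HOMO of partner A to the LUMO of partner B at B3LYP-D3(BJ)/def2-SVP, 7.7 eV. Partner B has given up 0.07 e of charge at the transition state, and partner A has taken up 0.07 e of charge at the transition state. The bonds inside the partners stand at a C6-S8 bond order of 1.29 at the transition state, a C5-C4 bond order of 2.48 and an O3-S8 bond order of 1.15. The two new bonds show a C6-C5 bond order of 0.38 and an O3-C4 bond order of 0.24. How far have they come? C6-C5 has covered 37% of the way to its product bond order, and O3-C4 has covered 22% of the way to its product bond order. The calculation also has a synchronicity of 0.74 at the transition state. The two forming bonds have made 30% of their change in bond order on average at the transition state. The blind forecast that the transition state would be central does not hold: this is an early transition state.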